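In `[H]/[N:8]=[C:3](\C(C)=O)[O:2][CH:4]=O>>CC(=O)[C:3]([NH:8][CH:4]=O)=[O:2]` the bond N8-C4 forms. In the same step C4-O2 breaks. A class here gathers steps in which the same bonds change; in this step a carbon-nitrogen bond forms, a carbon-oxygen bond breaks, a carbon-oxygen single bond becomes a double bond and a carbon-nitrogen double bond becomes a single bond; its fellow members are steps that start from one molecule, from two public data sets, recomputed here. Membership goes by the changing bonds and by which of them share an atom, not by what else the molecule bears; the largest member has 9 non-hydrogen atoms. The reactant is an open chain centred on C3. As drawn, C3 carries a double bond to N8, a single bond to O2 and an acetyl group, whose carbonyl carbon is joined directly to C3. N8 bears one hydrogen and has C3 as its sole neighbour among the non-hydrogen atoms. O2 bridges C3 and C4, and C4 is the carbon of a formyl group, with a hydrogen of its own and a doubly bonded oxygen. Along the chain N8, C3, O2, C4 the two atoms of the new bond stand three bonds apart. At the saddle point these reacting atoms form a ring of four atoms. Between the two ends of the step, C3-O2 rises to a double bond and N8-C3 drops to a single bond. The product `CC(=O)[C:3](=[O:2])[NH:8][CH:4]=O` is new in its N8-C4 bond: N8 now bears C3, C4 and a hydrogen, C4 is a formyl carbon on nitrogen, and O2 is a carbonyl oxygen on C3. The two barriers told here count from the minimum at the reactant end of the path; in this class one molecule passes through the saddle point; all at B3LYP-D3(BJ)/def2-SVP, geometries and harmonic frequencies too, as an ideal gas at 298.15 K and 1 atm. From electronic to Gibbs free energy a barrier adds three changes: zero-point energy, thermal enthalpy, and entropy times minus the temperature. This step's barrier goes from 25.2 kcal/mol in electronic energy to 24.8 kcal/mol in free energy: by -0.4 kcal/mol. 46 of this class's steps give a median correction of -1.9 kcal/mol; their middle four fifths span -3.6 kcal/mol to -0.4 kcal/mol; the step told here lies at the upper end of that range. An estimate for a further step of the class: its electronic barrier with 1.9 kcal/mol taken off, give or take 1.7 kcal/mol; at least four counted steps in five bear that out. Here: 25.2 kcal/mol less 1.9 kcal/mol leaves 23.3 kcal/mol, against 24.8 kcal/mol computed: 1.5 kcal/mol apart, inside the margin.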